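`COC(=O)[C:9](C)=[N+:8]=[N-:2].FC(F)(F)[C:1]#[CH:4]`

For four diazo compounds that add to the same alkyne and differ in one group on the diazo carbon, how high are the barriers, and which other quantity changes along with them?

Each diazo compound has a methyl group and one further group on C9, the carbon that carries N8 and N2, and the alkyne `[CH:4]#[C:1]C(F)(F)F` has a trifluoromethyl group on C1 and a hydrogen on C4. The methoxycarbonyl member is drawn in full as `COC(=O)[C:9](C)=[N+:8]=[N-:2].FC(F)(F)[C:1]#[CH:4]>>COC(=O)[C@:9]1(C)[N:8]=[N:2][CH:4]=[C:1]1C(F)(F)F`. Two bonds form in it and in each of the other members: C9-C1 forms, and N2-C4 forms. C9-N8 drops to a single bond, and C1-C4 drops from a triple to a double bond. The product has a ring of five atoms, C9, N8, N2, C4 and C1, with both groups of the diazo compound still on C9 and the trifluoromethyl group on C1. At the transition state, too, the reacting atoms form a ring of five atoms in all four members.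

The one place that differs is the second group on C9, which is bonded straight to a reacting atom. The diazo partners are `COC(=O)[C:9](C)=[N+:8]=[N-:2]` with its methoxycarbonyl group, `C[C:9](=[N+:8]=[N-:2])c1ccccc1` with its phenyl group, `CC[C:9](C)=[N+:8]=[N-:2]` with its ethyl group and `CC(=O)[C:9](C)=[N+:8]=[N-:2]` with its acetyl group. The atom attached to C9 sorts them into three kinds. In the methoxycarbonyl member and the acetyl member it is a carbonyl carbon. In the phenyl member it is a carbon of a six-membered ring, and in the ethyl member it is a methylene carbon. The carbonyl carbon bears a methoxy oxygen in the methoxycarbonyl member and a methyl group in the acetyl member.

From the structures one would expect the trifluoromethyl group to make the alkyne electron-poor, and the filled frontier orbital of the diazo partner should then govern the addition. The forecaster reasoned that a donating or neutral group on C9 would lower the barrier and that a conjugating withdrawing group would raise it. The forecaster judged that the two alkyl groups of the ethyl member would give the least stabilised diazo compound and the lowest barrier. The phenyl member should sit second, since its aryl group would conjugate with the dipole but should withdraw only weakly. The forecaster argued that the ester would be the weaker acceptor of the two carbonyl groups because its alkoxy oxygen would donate back into the carbonyl. The forecaster thought that the acetyl member would therefore have the highest barrier.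

For the calculation, the level is ωB97M-V/def2-TZVP//B3LYP-D3(BJ)/def2-SVP in the gas phase, the energies are given in electronic energy and a barrier is counted from the separated molecules, unless something else is named. The blind forecast that the barriers would rise in the order the ethyl member, the phenyl member, the methoxycarbonyl member and the acetyl member holds as far as the calculation tells them apart: in rising order of the barrier in electronic energy above the separated molecules at ωB97M-V/def2-TZVP//B3LYP-D3(BJ)/def2-SVP in the gas phase: the ethyl member, 6.3 kcal/mol; the phenyl member, 9.8 kcal/mol; the acetyl member, 13.3 kcal/mol, and the methoxycarbonyl member, 13.5 kcal/mol, about the same. The barriers cover a range of 7.2 kcal/mol between the lowest and the highest value of the barrier in electronic energy above the separated molecules at ωB97M-V/def2-TZVP//B3LYP-D3(BJ)/def2-SVP in the gas phase in the series.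

Bond orders are Wiberg bond orders in the IAO basis and charges are IAO charges, at B3LYP-D3(BJ)/def2-SVP. How far has each reaction come at its transition state? The transition state is early in all four members. The two forming bonds have made 23% of their change in bond order on average at the transition state of the ethyl member, and the two forming bonds have made 25% of their change in bond order on average at the transition state of the phenyl member. Likewise, the two forming bonds have made 27% of their change in bond order on average at the transition state of the acetyl member, and the two forming bonds have made 27% of their change in bond order on average at the transition state of the methoxycarbonyl member. The optimised structures have a C9-C1 distance of 2.36 Å at the transition state of the ethyl member and a C9-C1 distance of 2.33 Å at the transition state of the phenyl member. Beside these stand a C9-C1 distance of 2.30 Å at the transition state of the acetyl member and a C9-C1 distance of 2.29 Å at the transition state of the methoxycarbonyl member. The methoxycarbonyl member and the acetyl member are both s-trans at the transition state: the oxygen of the carbonyl group stands on the side of its bond to C9 away from the double bond C9-N8. A further measure is how evenly the two new bonds change. The calculation finds a synchronicity of 0.95 at the transition state of the ethyl member and a synchronicity of 0.99 at the transition state of the phenyl member, and beside them stand a synchronicity of 0.98 at the transition state of the acetyl member and a synchronicity of 0.98 at the transition state of the methoxycarbonyl member.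

The reaction energy is the first quantity to set beside the barrier. In rising order of the reaction energy in electronic energy between the separate, relaxed molecules of the two sides at ωB97M-V/def2-TZVP//B3LYP-D3(BJ)/def2-SVP in the gas phase: the ethyl member, -66.4 kcal/mol; the phenyl member, -57.8 kcal/mol; the methoxycarbonyl member, -54.1 kcal/mol, and the acetyl member, -53.7 kcal/mol, about the same. Does the reaction energy go along with the barrier here?

Among the four members, in every pair that differs in both, the lower barrier in electronic energy above the separated molecules at ωB97M-V/def2-TZVP//B3LYP-D3(BJ)/def2-SVP in the gas phase goes with the lower reaction energy between the separate, relaxed molecules of the two sides.

Next come the charges at the transition state, beginning with C9. In rising order of the charge on C9 at the transition state: the acetyl member, -0.01 e, and the methoxycarbonyl member, -0.01 e, about the same; the ethyl member, 0.03 e, and the phenyl member, 0.04 e, about the same. Does the charge on C9 go along with the barrier?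

Among the four members, in every pair that differs in both, the lower barrier in electronic energy above the separated molecules at ωB97M-V/def2-TZVP//B3LYP-D3(BJ)/def2-SVP in the gas phase goes with the more positive charge on C9 at the transition state; in one further pair the barrier differs though that charge does not.

N2 is the other atom to look at. The transition states carry -0.10 e on N2 at the transition state of the ethyl member and -0.09 e on N2 at the transition state of the phenyl member. Beside them stand -0.07 e on N2 at the transition state of the acetyl member and -0.05 e on N2 at the transition state of the methoxycarbonyl member. Does the charge on N2 go along with the barrier?

Among the four members, in every pair that differs in both, the lower barrier in electronic energy above the separated molecules at ωB97M-V/def2-TZVP//B3LYP-D3(BJ)/def2-SVP in the gas phase goes with the more negative charge on N2 at the transition state; in two further pairs the barrier differs though that charge does not.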